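What does this open chain turn into, and which bonds change on the way?

Start at the two ends of the chain in `O=[C:6]=[CH:7]/[CH:8]=[CH:1]\[CH:4]=[CH:3]/Cl>>O=[C:6]1[CH:7]=[CH:8][CH:1]=[CH:4][C@H:3]1Cl`: C6 is the ketene carbon, double-bonded to the oxygen and to C7, and C3 is a vinylic carbon bearing the chlorine and one hydrogen, double-bonded to C4. The step drawn here, read from left to right, is a six-electron ring closure of a dienylketene to a cyclohexa-2,4-dienone. The new bond is C6-C3, which forms and closes a six-membered ring of C6, C7, C8, C1, C4 and C3. C6-C7, C8-C1 and C4-C3 each drop to a single bond, while C7-C8 and C1-C4 each rise to a double bond. In the product, C6 is the carbonyl carbon of the ring ketone, and C3 is a saturated stereocentre holding the chlorine, a hydrogen, C4 and C6.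

The geometries are those optimised in the gas phase, and a solvent model enters by single-point energies on them; the level is B3LYP-D3(BJ)/def2-SVP throughout, and the kind of energy is electronic; every barrier is taken from the minimum at the reactant end of the path. This step's barrier is 15.6 kcal/mol in the gas phase and 15.5 kcal/mol in a conductor-like polarizable continuum model of toluene, and the shift is -0.1 kcal/mol. Taking the 67 counted steps of the class together, a median shift of -0.2 kcal/mol is found, and a span of -0.3 kcal/mol to -0.1 kcal/mol for eight of ten; this step, itself counted, lies at the upper edge of that span. As for a further step of this class, to get the barrier in the conductor-like model of toluene, take 0.2 kcal/mol off the one in the gas phase; the margin that goes with the estimate is 0.1 kcal/mol, the farthest that the span runs from its median; the margin tells how well the one medium's barrier can stand in for the other's, nothing on the continuum model's accuracy. Worked through for this step, 15.6 kcal/mol less 0.2 kcal/mol equals 15.4 kcal/mol, while the conductor-like model of toluene gives 15.5 kcal/mol, so that 0.1 kcal/mol lies between the two, inside the margin; with nothing taken off the gap would be the same, 0.1 kcal/mol.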